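The reactant `[CH2:11]=[CH:6][CH2:3][O:5][c:9]1cc[c:7](-c2cccnc2)[cH:8][cH:1]1` is an allyl ether of a phenol. O5 is bonded to the ring carbon C9 on one side and to the methylene carbon C3 on the other. C3 is joined to C6, and C6 carries a double bond to the terminal methylene carbon C11. Next to C9 in the ring stands C1, which bears a hydrogen, then comes C8, then C7. C7 carries a pyridyl ring and lies opposite C9.

Which bonds must change to reach the product `[CH2:3]=[CH:6][CH2:11][C@@H:1]1[CH:8]=[C:7](c2cccnc2)C=C[C:9]1=[O:5]`? The bond C1-C11 forms and the bond O5-C3 breaks. C9-O5 rises to a double bond, so that the ether oxygen becomes a carbonyl oxygen. C3-C6 rises to a double bond, while C6-C11 drops to a single bond. C1 becomes a saturated carbon that bears the allyl group. Six of the labelled atoms form a ring at the transition state, and its shape is a boat.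

What would one expect from the structures alone? The forecaster reasoned that the carbon ring gives up its special stability on the way to the dienone, and it thought that this alone should make the climb costly. It reasoned that the boat shape should bring repulsion between the allyl fragment and the ring carbons, so the barrier should lie above that of the easiest path.

On the sequence, the forecaster argued that the ether carbon-oxygen bond is weak and should stretch readily. It thought that the aryloxy fragment left behind would be stabilised, so the breaking should run in front of the making of the carbon-carbon bond.

The forecaster judged the dienone to be the less stable end, and it expected a transition state that is central. It pictured a single saddle point with no intermediate, so the path should run in one stage.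

Now the path itself, from the reactant end onward. Two conventions come in here: what follows is electronic energy at B3LYP-D3(BJ)/def2-SVP in the gas phase wherever nothing else is named, with each barrier counted from the minimum at the reactant end of the path, and the charges are IAO charges and the bond orders are of Wiberg's kind, in the IAO basis.

Where do the two partial bonds of the ring stand near the top of the climb? There, 49% into the stretch of the path in which the bonds change, the electronic energy at B3LYP-D3(BJ)/def2-SVP in the gas phase stands at 37.3 kcal/mol above the minimum at the reactant end of the path; C1-C11 is 2.35 Å long (bond order 0.27), O5-C3 is 2.16 Å long (0.30).

Where is the top itself? In the calculation, the transition state comes at 55% of the stretch of the path in which the bonds change. On its position, the blind forecast that the transition state would be central holds: judged by how far the bond changes have come, the transition state is central.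

How high is it? The path passes over a 37.6 kcal/mol barrier in electronic energy above the minimum at the reactant end of the path at B3LYP-D3(BJ)/def2-SVP in the gas phase. A single-point energy on the same geometries yields a 44.9 kcal/mol barrier in electronic energy above the minimum at the reactant end of the path at ωB97M-V/def2-TZVP//B3LYP-D3(BJ)/def2-SVP in the gas phase. As for the height, the blind forecast of 38.0 kcal/mol for the barrier in electronic energy above the minimum at the reactant end of the path at B3LYP-D3(BJ)/def2-SVP in the gas phase came out 0.4 kcal/mol too high, which counts as a hit.

Which of the two bonds changes when? Concerning the sequence, the blind forecast that O5-C3 would change before C1-C11 along the path holds: along the path O5-C3 changes before C1-C11.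

Does the path show any division on the way? The forecast that the path would run in one stage holds: along the path the bonds change in one stage.

What remains is to look at the allyl group and the oxygen near the product end of the stretch, where 97% into the stretch of the path in which the bonds change, the electronic energy at B3LYP-D3(BJ)/def2-SVP in the gas phase stands at 24.7 kcal/mol above the minimum at the reactant end of the path; C1-C11 is 1.70 Å long (bond order 0.85), O5-C3 is 2.57 Å long (0.03).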